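`FC(F)(F)c1ccc([N:1]=[N+:7]=[N-:4])cc1.FC(F)C[C:2]#[CH:5]`

Let us start with what the drawing gives us. N1 of the azide carries a benzene ring, and that ring has a trifluoromethyl group para to the azide. C2 of the alkyne carries a methylene group that leads on to a difluoromethyl group, while C5 carries a hydrogen. Here is the step as drawn: `FC(F)(F)c1ccc([N:1]=[N+:7]=[N-:4])cc1.FC(F)C[C:2]#[CH:5]>>FC(F)C[c:2]1[n:1](-c2ccc(C(F)(F)F)cc2)[n:7][n:4][cH:5]1`. The step drawn here, read from left to right, is a 1,3-dipolar cycloaddition of an azide to an alkyne. The new bonds are N1-C2 and N4-C5. The product on the right holds a five-membered ring of three nitrogens and two carbons.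

What should this cost? The forecaster reasoned that both new bonds would form in a single transition state. It expected the azide to bend and the alkyne to lose its linearity on the way. The forecaster thought the trifluoromethyl group should make the azide a somewhat better partner. The difluoromethyl group should reach C2 weakly and slightly deactivate the alkyne. The aryl ring beside the side chain should raise the barrier slightly. The forecaster judged that these effects would roughly balance. For the energy of the whole step, the forecaster reasoned that two pi bonds would give way to two new sigma bonds. It expected the new ring to make the step strongly favourable.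

Now we want numbers, and we fix our terms: energies are given in electronic energy at ωB97M-V/def2-TZVP//B3LYP-D3(BJ)/def2-SVP in the gas phase and a barrier is counted from the complex of the two partners, unless something else is named. The saddle point stands at a barrier of 25.7 kcal/mol above the complex of the two partners, in electronic energy at ωB97M-V/def2-TZVP//B3LYP-D3(BJ)/def2-SVP in the gas phase. The blind forecast of 25.0 kcal/mol for the barrier in electronic energy above the complex of the two partners at ωB97M-V/def2-TZVP//B3LYP-D3(BJ)/def2-SVP in the gas phase proved 0.7 kcal/mol too low, which counts as a hit.

Let us walk along the kinds of energy. The next entry on the board is a barrier of 25.9 kcal/mol above the complex of the two partners, in electronic energy with zero-point energy at ωB97M-V/def2-TZVP//B3LYP-D3(BJ)/def2-SVP in the gas phase. Enthalpy comes in with a barrier of 24.9 kcal/mol above the complex of the two partners, in enthalpy at ωB97M-V/def2-TZVP//B3LYP-D3(BJ)/def2-SVP in the gas phase. We pass on to free energy and write a barrier of 27.6 kcal/mol above the complex of the two partners, in free energy (harmonic, 1 atm) at ωB97M-V/def2-TZVP//B3LYP-D3(BJ)/def2-SVP in the gas phase. Treating the low modes differently, we write a barrier of 27.0 kcal/mol above the complex of the two partners, in free energy (low modes after Grimme, 1 atm) at ωB97M-V/def2-TZVP//B3LYP-D3(BJ)/def2-SVP in the gas phase. The standard state of a free energy for a dissolved species is the fixed reference concentration at which that species is counted. In that state the harmonic treatment gives a barrier of 27.6 kcal/mol above the complex of the two partners, in free energy (harmonic, 1 M) at ωB97M-V/def2-TZVP//B3LYP-D3(BJ)/def2-SVP in the gas phase. The low-mode treatment there gives a barrier of 27.0 kcal/mol above the complex of the two partners, in free energy (low modes after Grimme, 1 M) at ωB97M-V/def2-TZVP//B3LYP-D3(BJ)/def2-SVP in the gas phase. We can also stay with the functional of the geometry: going from electronic energy to free energy (harmonic, 1 atm) at B3LYP-D3(BJ)/def2-SVP in the gas phase raises the barrier, counted from the complex of the two partners, by 1.9 kcal/mol. Likewise, going from electronic energy to free energy (low modes after Grimme, 1 atm) at B3LYP-D3(BJ)/def2-SVP in the gas phase raises the barrier, counted from the complex of the two partners, by 1.3 kcal/mol.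

Now we keep the geometries and change the method. In the calculation, on the geometries optimised at B3LYP-D3(BJ)/def2-SVP, the saddle point's and those of the minima on both sides, the barrier in electronic energy above the complex of the two partners in the gas phase comes to 20.7 kcal/mol at B3LYP-D3(BJ)/def2-SVP, 26.6 kcal/mol at M06-2X/6-311+G(d,p), 20.3 kcal/mol at PBE0-D3(BJ)/def2-SVP, 27.2 kcal/mol at ωB97X-D/def2-TZVP and 25.7 kcal/mol at ωB97M-V/def2-TZVP. Taking the shifts one at a time, set against B3LYP-D3(BJ)/def2-SVP, M06-2X/6-311+G(d,p)//B3LYP-D3(BJ)/def2-SVP raises the barrier, counted from the complex of the two partners, by 5.9 kcal/mol; both barriers are in electronic energy in the gas phase. Next in line, set against B3LYP-D3(BJ)/def2-SVP, ωB97X-D/def2-TZVP//B3LYP-D3(BJ)/def2-SVP raises the barrier, counted from the complex of the two partners, by 6.5 kcal/mol; both barriers are in electronic energy in the gas phase. Finally, set against B3LYP-D3(BJ)/def2-SVP, PBE0-D3(BJ)/def2-SVP//B3LYP-D3(BJ)/def2-SVP moves the barrier, counted from the complex of the two partners, by 0.4 kcal/mol: the two values count as about the same; both barriers are in electronic energy in the gas phase.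

Where does the step lead? We write a reaction energy of -62.5 kcal/mol between the minima at the two ends of the path, in electronic energy at B3LYP-D3(BJ)/def2-SVP in the gas phase. We also have a reaction energy of -64.2 kcal/mol between the minima at the two ends of the path, in electronic energy at ωB97M-V/def2-TZVP//B3LYP-D3(BJ)/def2-SVP in the gas phase. The blind forecast of -56.0 kcal/mol for the reaction energy in electronic energy between the minima at the two ends of the path at ωB97M-V/def2-TZVP//B3LYP-D3(BJ)/def2-SVP in the gas phase proved 8.2 kcal/mol too high.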